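The forecaster could see the two drawn molecules, the fused product, the list of bonds that change and the method to be used; no energy, no distance and no bond order of the calculation was in view. The whole step reads `C=C[C:7]#[N+:2][O-:9].O=C1C=C(Cl)C(=O)[CH:4]=[CH:3]1>>C=C[C:7]1=[N:2][O:9][C@H:3]2C(=O)C=C(Cl)C(=O)[C@@H:4]12`. As to names, partner A is `C=C[C:7]#[N+:2][O-:9]`, which bears N2, C7 and O9, and partner B is `O=C1[CH:3]=[CH:4]C(=O)C(Cl)=C1`, which bears C3 and C4. In partner A a vinyl group sits on C7, which is drawn with a triple bond to the positively charged N2, and N2 carries the negatively charged O9. In partner B the atoms C3 and C4 are the two hydrogen-bearing carbons of one ring double bond, each of them joined to a carbonyl carbon, while the chlorine atom stands on the other ring double bond, on the carbon next to the carbonyl group that is attached to C4. In the product `C=C[C:7]1=[N:2][O:9][C@H:3]2C(=O)C=C(Cl)C(=O)[C@@H:4]12` the bonds C7-C4 and O9-C3 are new bonds, so a five-membered ring of C7, N2, O9, C3 and C4 is fused to the six-membered ring.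

From these structures the forecaster reasoned toward a barrier. It reasoned that two flanking carbonyl groups should make the double bond of C3 and C4 a very willing reaction partner. The vinyl group on C7 was expected to stabilise partner A slightly and to raise the barrier a little. The forecaster judged that the activated ring would more than make up for this, so a low climb from the complex of the two partners was expected. On the geometry, the forecaster thought that the carbon end of partner A would attack as a nucleophile (probably a mistake, as the nucleophilic end of a nitrile oxide is the oxygen), and it reasoned that C7-C4 should therefore be the more advanced contact. The oxygen end was expected to close more slowly, so O9-C3 should still be long at the saddle point. The forecaster argued that the chlorine atom would make C4 somewhat more electrophilic than C3, which is probably mistaken, as the chlorine should if anything favour C3. Finally, the forecaster reasoned that a strong release of energy should place the transition state early on the path.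

The geometry comes before any energy. The reacting atoms form a ring of five atoms at the saddle point, which has a single imaginary frequency of 390i cm-1. In the optimised structure the carbon-carbon contact appears as a C7-C4 distance of 2.15 Å at the transition state, against a C7-C4 distance of 1.53 Å at the product end of the path. The blind forecast of 2.15 Å for C7-C4 at the transition state was exactly right, which counts as a hit. The oxygen end shows an O9-C3 distance of 2.23 Å, and the finished bond is found as an O9-C3 distance of 1.46 Å at the product end of the path. On this second contact, the blind forecast of 2.45 Å for O9-C3 at the transition state was 0.22 Å too long.

How far have the bonds come at this point? A convention is needed here: by bond order is meant the Wiberg bond order in the IAO basis, by charge the IAO charge, at B3LYP-D3(BJ)/def2-SVP. By that count, C7-C4 stands at 34% of its change in bond order at the transition state, and O9-C3 stands at 28% of its change in bond order. For the pair, the two forming bonds have made 31% of their change in bond order on average. Regarding the place of the saddle point on the path, the blind forecast that the transition state would be early holds: this is an early transition state.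

The energies remain, and for them the level is ωB97X-D/def2-TZVP//B3LYP-D3(BJ)/def2-SVP in the gas phase and the energies are given in electronic energy, unless something else is named; a barrier is counted from the complex of the two partners. What each molecule pays to reach its shape at the saddle point can be asked separately, and there the electronic distortion energy of partner A at B3LYP-D3(BJ)/def2-SVP in the gas phase, 20.3 kcal/mol, is larger than that of partner B, 5.0 kcal/mol. Set against these costs is an electronic interaction energy of -21.3 kcal/mol between the two distorted partners at the transition state at B3LYP-D3(BJ)/def2-SVP in the gas phase. Counted from free molecules, the calculation finds a 4.1 kcal/mol barrier in electronic energy above the separated molecules at B3LYP-D3(BJ)/def2-SVP in the gas phase. Across the whole step the computed balance is a reaction energy in electronic energy between the minima at the two ends of the path at ωB97X-D/def2-TZVP//B3LYP-D3(BJ)/def2-SVP in the gas phase that comes to -29.1 kcal/mol. The climb itself comes out as a 17.7 kcal/mol barrier in electronic energy above the complex of the two partners at ωB97X-D/def2-TZVP//B3LYP-D3(BJ)/def2-SVP in the gas phase. The blind forecast of 13.0 kcal/mol for the barrier in electronic energy above the complex of the two partners at ωB97X-D/def2-TZVP//B3LYP-D3(BJ)/def2-SVP in the gas phase was 4.7 kcal/mol too low.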